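`COc1ccccc1[C:4](=O)[O:2]/[CH:8]=[N:7]/C`

Two bonds concern us today, N7-C4 and O2-C4, and here is the reaction as drawn: `COc1ccccc1[C:4](=O)[O:2]/[CH:8]=[N:7]/C>>COc1ccccc1[C:4](=O)[N:7](C)[CH:8]=[O:2]`. Read it from left to right: N7-C4 forms and O2-C4 breaks. As drawn, from left to right, this step is a Mumm rearrangement.

What carries what? On the left, C4 is a carbonyl carbon on a benzene ring that also bears a methoxy group, and O2 joins C4 to C8. C8 holds one hydrogen and a double bond to N7, and N7 carries a methyl group. On the right, N7 holds three carbons: C4, C8 and the methyl carbon. C8-O2 rises to a double bond, and C8-N7 drops to a single bond. You can see that C4 changes partner, from O2 to N7, while O2 stays on C8.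

What do you need to find out? How high is the saddle point between these two structures? When someone quotes you "the barrier", which number is that? And how much does that number depend on the level of theory?

Let us fix our terms: energies are given in electronic energy at ωB97M-V/def2-TZVP//B3LYP-D3(BJ)/def2-SVP in the gas phase, unless something else is named, and a barrier is counted from the reactant at its lowest located minimum. Quoted that way, the step has a barrier of 25.4 kcal/mol in electronic energy above the reactant at its lowest located minimum at ωB97M-V/def2-TZVP//B3LYP-D3(BJ)/def2-SVP in the gas phase.

Is that the only number you can quote? Hold the structures and vary the level, and this is what you get: on the geometries optimised at B3LYP-D3(BJ)/def2-SVP, the saddle point's and those of the minima on both sides, the barrier in electronic energy above the reactant at its lowest located minimum in the gas phase comes to 24.1 kcal/mol at B3LYP-D3(BJ)/def2-SVP, 23.6 kcal/mol at B3LYP-D3(BJ)/def2-TZVP, 28.7 kcal/mol at M06-2X/def2-TZVP and 25.4 kcal/mol at ωB97M-V/def2-TZVP. How far does each one sit from the geometry's own level? In one comparison, going from B3LYP-D3(BJ)/def2-SVP to B3LYP-D3(BJ)/def2-TZVP//B3LYP-D3(BJ)/def2-SVP, in electronic energy in the gas phase, moves the barrier, counted from the reactant at its lowest located minimum, by 0.5 kcal/mol, which counts as about the same. In the other, going from B3LYP-D3(BJ)/def2-SVP to M06-2X/def2-TZVP//B3LYP-D3(BJ)/def2-SVP, in electronic energy in the gas phase, raises the barrier, counted from the reactant at its lowest located minimum, by 4.6 kcal/mol.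

Now the last question: where does the step lead? The path shows a reaction energy in electronic energy between the minima at the two ends of the path at B3LYP-D3(BJ)/def2-SVP in the gas phase that comes to -21.6 kcal/mol. The step has a reaction energy in electronic energy between the minima at the two ends of the path at ωB97M-V/def2-TZVP//B3LYP-D3(BJ)/def2-SVP in the gas phase that comes to -19.0 kcal/mol.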